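`Fc1ccc([C:1]#[N+:5][CH2-:3])cc1.c1cncc([C:6]#[CH:9])c1`

Question: what does a change of the group on C6 from 3-pyridyl to isopropyl do to the barrier and to the transition state of this ring closure?

The reaction as drawn for the 3-pyridyl member is `Fc1ccc([C:1]#[N+:5][CH2-:3])cc1.c1cncc([C:6]#[CH:9])c1>>Fc1ccc([C:1]2=[N:5][CH2:3][C:6](c3cccnc3)=[CH:9]2)cc1`. C1 carries the fluorophenyl ring and is bonded to N5, and N5 is bonded to the methylene end C3. The alkyne is `[CH:9]#[C:6]c1cccnc1` in the 3-pyridyl member and `[CH:9]#[C:6]C(C)C` in the isopropyl member. Its terminal carbon C9 carries hydrogen alone, and C6 carries the group that varies. C1-C9 and C3-C6 form and close a ring, and C9-C6 and C1-N5 each drop from a triple to a double bond. The change therefore sits directly on C6, an atom that gains a bond.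

The forecaster reasoned that the methylene end C3 would be strongly nucleophilic and that the group on C6 should matter most. A 3-pyridyl ring should draw electron density from C6 and make it a better acceptor for C3 (here the forecaster mistook C6 for the alkyne's electrophilic end, which with an electron-withdrawing ring is the far carbon C9), and being flat the ring should offer little resistance. The isopropyl group would donate instead, and its branching would stand beside the forming bond and hinder the approach of C3. The forecaster concluded that both effects should give the 3-pyridyl member the lower barrier and that the gap should be clearly more than a minor perturbation.

Unless the sentence names something else, read every energy as electronic energy at ωB97M-V/def2-TZVP on geometries from B3LYP-D3(BJ)/def2-SVP in the gas phase and every barrier as measured from the separated molecules. The blind forecast that the 3-pyridyl member would have the lower barrier holds: the barrier in electronic energy above the separated molecules at ωB97M-V/def2-TZVP//B3LYP-D3(BJ)/def2-SVP in the gas phase for the isopropyl member, 10.0 kcal/mol, is higher than that for the 3-pyridyl member, 8.0 kcal/mol. On the size of the gap, the blind forecast of 3.5 kcal/mol for the gap by which the 3-pyridyl member would lie below the other, both barriers taken in electronic energy above the separated molecules at ωB97M-V/def2-TZVP//B3LYP-D3(BJ)/def2-SVP in the gas phase, came out 1.5 kcal/mol too large, which counts as a hit. The barrier in electronic energy above the separated molecules at ωB97M-V/def2-TZVP//B3LYP-D3(BJ)/def2-SVP in the gas phase of the 3-pyridyl member lies 2.0 kcal/mol below that of the isopropyl member.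

Now the transition states. The group stands on C6. The bond to ask about is C3-C6, and beside it C1-C9. The charges are IAO charges and the bond orders are of Wiberg's kind, in the IAO basis, at B3LYP-D3(BJ)/def2-SVP. The transition state is early in both members. C3-C6 and C1-C9 are about equally far along at the transition state of the isopropyl member. For the evenness of the two bonds, the synchronicity at the transition state of the isopropyl member, 0.97, is larger than that at the transition state of the 3-pyridyl member, 0.84. The two members are about the same in the mean share of their change in bond order that the two forming bonds have made, the charge on C1, the charge on C3 and the charge on C6, all at the transition state. The terminal alkyne carbon comes next: the charge on C9 at the transition state of the 3-pyridyl member, -0.21 e, is more positive than that at the transition state of the isopropyl member, -0.25 e.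

The step ends in `Fc1ccc(C2=NCC(c3cccnc3)=C2)cc1` for the 3-pyridyl member and `CC(C)C1=CC(c2ccc(F)cc2)=NC1` for the isopropyl member, and the reaction energy in electronic energy between the separate, relaxed molecules of the two sides at ωB97M-V/def2-TZVP//B3LYP-D3(BJ)/def2-SVP in the gas phase for the isopropyl member, -96.1 kcal/mol, and that for the 3-pyridyl member, -96.8 kcal/mol, are about the same. Finally, the barrier in electronic energy above the separated molecules at B3LYP-D3(BJ)/def2-SVP in the gas phase for the isopropyl member, 7.2 kcal/mol, is higher than that for the 3-pyridyl member, 4.1 kcal/mol.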